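`C[S:8]CC1OCCO1.C=C[CH2:7][Cl:2]`

Question: what happens to the bonds at sulfur and at the allylic carbon when this sulfide meets this chloride, and how high is the barrier?

S8 carries two carbon groups, a methyl group and a methylene group. That methylene group is joined to a ring carbon that bears two oxygen atoms. The ring has five members, two oxygen atoms and three carbon atoms. In the other reactant, C7 is a methylene carbon that bears Cl2 and stands next to a carbon-carbon double bond. The reaction as drawn is `C[S:8]CC1OCCO1.C=C[CH2:7][Cl:2]>>C=C[CH2:7][S@@+:8](C)CC1OCCO1.[Cl-:2]`. The step drawn here, read from left to right, is a bimolecular alkylation of a sulfide by an alkyl halide to a sulfonium salt. S8-C7 forms and C7-Cl2 breaks. On the right, S8 bears three carbon groups and a formal positive charge, and Cl2 stands alone as chloride with a formal negative charge.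

The forecaster reasoned that the soft lone pairs of the sulfur should suit attack at C7. The forecaster expected the neighbouring double bond to delocalize the partial bonds at the transition state and lower the barrier relative to a simple alkyl chloride. The forecaster argued that chloride would be a good leaving group. It reasoned that the polar medium should stabilise the developing charge separation. The forecaster pictured bond order passing smoothly through C7, so that neither bond would clearly lead. The forecaster expected a central transition state. The path should run in one stage through a single transition state, with no intermediate.

Now to the calculation. For the numbers that come, unless something else is named, an energy here is an electronic energy at B3LYP-D3(BJ)/ma-def2-SVP (with p functions on hydrogen) in a conductor-like polarizable continuum model of acetonitrile, and a barrier is counted from the complex of the two partners; the geometries were optimised in that medium too. Bond orders are Wiberg bond orders in the IAO basis.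

The two bonds to watch are S8-C7 and C7-Cl2: at 1% of the stretch of the path in which the bonds change the electronic energy at B3LYP-D3(BJ)/ma-def2-SVP (with p functions on hydrogen) in a conductor-like polarizable continuum model of acetonitrile is 3.1 kcal/mol above the complex of the two partners, with S8-C7 at 3.08 Å (bond order 0.03), C7-Cl2 at 1.94 Å (0.84). Where does the transition state lie? The transition state lies at 46% of the stretch of the path in which the bonds change. At C7, S8 and Cl2 are the atoms to follow: at 46% of the stretch of the path in which the bonds change the electronic energy at B3LYP-D3(BJ)/ma-def2-SVP (with p functions on hydrogen) in a conductor-like polarizable continuum model of acetonitrile is 11.1 kcal/mol above the complex of the two partners, with S8-C7 at 2.62 Å (bond order 0.30), C7-Cl2 at 2.48 Å (0.35). The point at 46% of that stretch is not the path's end: its energy stands 19.7 kcal/mol above the minimum at the product end of the path. The step has a reaction energy of -8.6 kcal/mol in electronic energy between the minima at the two ends of the path at B3LYP-D3(BJ)/ma-def2-SVP (with p functions on hydrogen) in a conductor-like polarizable continuum model of acetonitrile.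

Do the two bonds change together or one after the other? The blind forecast that the two bonds would change together along the path does not hold: along the path C7-Cl2 changes before S8-C7. Counted along the stretch, C7-Cl2 reaches half of its change at 36% of the stretch of the path in which the bonds change, and S8-C7 reaches half of its change at 62% of that stretch. For the place of the saddle point by bond order, the blind forecast that the transition state would be central holds: the two forming and breaking bonds have made 47% of their change in bond order at the transition state, on average: by that measure (under 40% early, over 60% late) it is central; where it lies on the way, in per cent of the stretch, is another measure. Regarding the course of the path, the blind forecast that the path would run in one stage holds: along the path the bonds change in one stage.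

How high is the barrier? The calculation gives a 21.5 kcal/mol barrier in electronic energy above the complex of the two partners at ωB97M-V/def2-TZVP//B3LYP-D3(BJ)/ma-def2-SVP (with p functions on hydrogen) in a conductor-like polarizable continuum model of acetonitrile. The path's own profile has an 11.1 kcal/mol barrier in electronic energy above the complex of the two partners at B3LYP-D3(BJ)/ma-def2-SVP (with p functions on hydrogen) in a conductor-like polarizable continuum model of acetonitrile. The blind forecast of 20.0 kcal/mol for the barrier in electronic energy above the complex of the two partners at B3LYP-D3(BJ)/ma-def2-SVP (with p functions on hydrogen) in a conductor-like polarizable continuum model of acetonitrile lies 8.9 kcal/mol over the calculated value.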